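Look first at what sits on the reacting atoms. In `CC(=O)N[CH:6]=[CH2:7]` the carbon C6 carries the acetamido nitrogen, while C7 is a plain methylene end. In `C[C:2](=[O:1])[O:4][OH:3]` the oxygen O3 bears H3 and is joined through O4 to the acyl carbon C2, whose carbonyl oxygen is O1. What has to happen? C7-O3 and C6-O3 form, and a three-membered ring with one oxygen results. O3-O4 breaks. H3 leaves O3, that is O3-H3 breaks, and H3-O1 forms. The products are `CC(=O)N[C@@H]1CO1` and `CC(=O)O`.

How high would you place the climb with no computer at hand? The forecaster reasoned that the nitrogen lone pair, though partly engaged by the acetyl carbonyl, would still feed the double bond. It reasoned that such an alkene should react more easily with a peracid than a plain alkene, so its barrier should lie somewhat under the range it thought typical for simple alkenes. The forecaster expected little hindrance from the acetamido group. For the reaction energy, the forecaster argued that a weak peroxide bond and a pi bond would be traded for two strong carbon-oxygen bonds, and it expected a strongly exothermic step.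

Now you need a convention: barriers are counted from the separated molecules; unless something else is named they are given in electronic energy, in the gas phase, at ωB97M-V/def2-TZVP//B3LYP-D3(BJ)/def2-SVP. For this saddle point you then obtain a barrier in electronic energy above the separated molecules at ωB97M-V/def2-TZVP//B3LYP-D3(BJ)/def2-SVP in the gas phase that comes to 22.8 kcal/mol. On the height of the climb, the blind forecast of 12.0 kcal/mol for the barrier in electronic energy above the separated molecules at ωB97M-V/def2-TZVP//B3LYP-D3(BJ)/def2-SVP in the gas phase was 10.8 kcal/mol too low. Across the whole step the calculation finds a reaction energy of -46.9 kcal/mol in electronic energy between the separate, relaxed molecules of the two sides at ωB97M-V/def2-TZVP//B3LYP-D3(BJ)/def2-SVP in the gas phase. The blind forecast of -55.0 kcal/mol for the reaction energy in electronic energy between the separate, relaxed molecules of the two sides at ωB97M-V/def2-TZVP//B3LYP-D3(BJ)/def2-SVP in the gas phase was 8.1 kcal/mol too low.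

Is that one barrier the only number you can quote? Keep the geometries and change the level: on the geometries optimised at B3LYP-D3(BJ)/def2-SVP, the saddle point's and those of the minima on both sides, the barrier in electronic energy above the separated molecules in the gas phase comes to 11.0 kcal/mol at B3LYP-D3(BJ)/def2-SVP, 23.7 kcal/mol at M06-2X/6-311+G(d,p), 14.8 kcal/mol at PBE0-D3(BJ)/def2-SVP, 21.3 kcal/mol at ωB97X-D/def2-SVP and 22.8 kcal/mol at ωB97M-V/def2-TZVP. Take the shifts one at a time. To begin, set against B3LYP-D3(BJ)/def2-SVP, PBE0-D3(BJ)/def2-SVP//B3LYP-D3(BJ)/def2-SVP raises the barrier, counted from the separated molecules, by 3.8 kcal/mol, both in electronic energy in the gas phase. Next, set against B3LYP-D3(BJ)/def2-SVP, ωB97X-D/def2-SVP//B3LYP-D3(BJ)/def2-SVP raises the barrier, counted from the separated molecules, by 10.3 kcal/mol, both in electronic energy in the gas phase. Finally, set against B3LYP-D3(BJ)/def2-SVP, M06-2X/6-311+G(d,p)//B3LYP-D3(BJ)/def2-SVP raises the barrier, counted from the separated molecules, by 12.7 kcal/mol, both in electronic energy in the gas phase.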